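`CC(C)(C)[N:2]([CH:4]=[O:8])[Si:1](C)(C)C`

Looking at this silylated formamide, what changes at which atoms, and what margin should I keep for a further step of the same class?

Start with what is drawn around the reacting atoms. N2 carries three groups: a tert-butyl group, the silicon Si1 and the formyl carbon C4. Si1 bears three methyl groups besides N2. C4 bears one hydrogen and is doubly bonded to O8. The step as drawn is `CC(C)(C)[N:2]([CH:4]=[O:8])[Si:1](C)(C)C>>CC(C)(C)/[N:2]=[CH:4]/[O:8][Si:1](C)(C)C`. The step drawn here, read from left to right, is a 1,3-shift of a silyl group from nitrogen to oxygen.

The molecule on the left is a neutral, open-chain formamide. The molecule on the right is a neutral, open-chain silyl imidate. Each side is one molecule, and the atoms on the two sides are the same. On the product side, Si1-O8 is a new bond, and Si1-N2 is gone. N2-C4 rises to a double bond. C4-O8 drops to a single bond. In the product, N2 has two neighbours, the tert-butyl group and C4. O8, which has C4 as its one neighbour in the reactant, now has two, C4 and Si1.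

Both levels are run on one set of geometries, from B3LYP-D3(BJ)/def2-SVP; a reaction energy is the difference between the reactant and the product, each at its lowest located minimum; the comparison is of electronic energies in the gas phase. At B3LYP-D3(BJ)/def2-SVP this step's reaction energy is -2.2 kcal/mol; at B3LYP-D3(BJ)/def2-TZVP it is -4.2 kcal/mol: the reaction energy shifts by -2.0 kcal/mol. Over 198 counted steps of this class, the shift has a median of -1.7 kcal/mol, eight of ten from -2.3 kcal/mol to -1.5 kcal/mol; among those counted, this step lies inside that span. On a further step of the class, take 1.7 kcal/mol off its reaction energy at B3LYP-D3(BJ)/def2-SVP to estimate the one at B3LYP-D3(BJ)/def2-TZVP, with a margin of 0.6 kcal/mol, as far as that span reaches from the median; such a margin covers the move from one level to the other and says nothing of the error left at the second. For this step the rule yields -2.2 kcal/mol less 1.7 kcal/mol, that is -3.9 kcal/mol; at B3LYP-D3(BJ)/def2-TZVP the calculation gives -4.2 kcal/mol; the difference, 0.3 kcal/mol, is inside the margin.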